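On seeing `c12cc(C(NC3CC[N:8](C(CC)CC)CC3)=O)n(c2cccc1)Cc1cc(-c2ccc(s2)Cl)on1.C[CH2:4][Br:5]>>CCC(CC)[N@+:8]1([CH2:4]C)CC[C@@H](NC(=O)c2cc3ccccc3n2Cc2cc(-c3ccc(Cl)s3)on2)CC1.[Br-:5]`, the forecaster thought of charge: two neutral molecules would give a cation and an anion, and nothing around them would shelter what develops between them. The change drawn is a halide displacement at carbon by a tertiary amine. In the substrate N8 carries three carbon substituents, and in the bromoethane C4 carries Br5 and a methyl group. N8-C4 forms and C4-Br5 breaks.

The forecaster reasoned that the transition state would therefore be poorly stabilised, and it judged that the only relief would come from the attraction between the nascent ammonium centre and the departing bromide. It thought the nitrogen a good donor, but it expected the branched group on N8 to make the approach harder. The forecaster reasoned that the methyl group on C4 would add to that difficulty, so both features should push the barrier above that of the simplest amine and methyl halide pairs. It judged that the distant amide hydrogen might help the leaving bromide, and it thought the benefit small.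

The forecaster expected the electronic barrier to be joined by a further free-energy cost for bringing two molecules together. The forecaster reasoned that the products would be unfavourable, and it concluded that the transition state should be late. It expected C4-Br5 to be strongly stretched with substantial ionic character. It expected N8-C4 to be largely formed and longer than usual.

The source of energies and structures is a neural network potential named OrbMol v2. Values are gas-phase free energy (1 atm, 298 K, low modes after Grimme), measured from the separate molecules, save where noted. For this step the calculation arrives at a 32.9 kcal/mol barrier. The blind guess of 36.0 kcal/mol for the barrier was 3.1 kcal/mol too high. The path was traced from one initial conformer.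

How far have the two bonds changed at the transition state? Charges and Wiberg bond orders were computed with GFN2-xTB. The computed structure has N8-C4 with a bond order of 0.31 in the transition structure and C4-Br5 with a bond order of 0.55. By these bond orders, the transition state is earlier, and N8-C4 less fully formed, than the forecaster expected. Between the two molecules, the substrate has given up charge at the transition state, and the bromoethane has taken up charge at the transition state.

Now the distances. For the carbon-bromine bond the computed geometries set C4-Br5 at 1.96 Å in the path's first minimum beside C4-Br5 at 2.53 Å at the transition state. The forecast of 2.58 Å for C4-Br5 was 0.05 Å too long. The nitrogen-carbon bond appears as N8-C4 at 1.52 Å at the product end of the path and as N8-C4 at 2.11 Å in the transition state. The forecast of 2.08 Å for N8-C4 was 0.03 Å too short. The potential was trained to match ωB97M-V with def2-TZVPD.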